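In `CC[C:6]#[N+:2][N-:9]C.CN(C)C(=O)[C:8]#[CH:7]>>CC[c:6]1[n:2][n:9](C)[cH:7][c:8]1C(=O)N(C)C`, an ethyl group stands on C6, a methyl group on N9, a dimethylamide group on C8 through its carbonyl carbon, and one hydrogen on C7. As drawn, from left to right, this step is a 1,3-dipolar cycloaddition of a nitrile imine to an alkyne. The nitrile imine `CC[C:6]#[N+:2][N-:9]C` has a chain of three reacting atoms: C6 is triply bonded to N2, which bears the formal positive charge, and N2 is singly bonded to N9, which bears the formal negative charge. The alkyne `[CH:7]#[C:8]C(=O)N(C)C` has its triple bond between C8 and C7, with the hydrogen-bearing C7 at the end of the chain. The product `CC[c:6]1[n:2][n:9](C)[cH:7][c:8]1C(=O)N(C)C` is one neutral molecule, a pyrazole, with a five-membered ring made up of C6, N2, N9, C7 and C8. Two bonds are new on the product side. C6-C8 forms and joins the ethyl-bearing carbon to the amide-bearing carbon. N9-C7 forms and joins the methyl-bearing nitrogen to the hydrogen-bearing carbon. No link between two atoms is gone outright: C6-N2 and C8-C7, each triple on the left, are drawn as double bonds in the ring, and the formal charges on N2 and N9 are gone. Each reaction energy is taken between the separate, relaxed molecules of the two sides; electronic energies in the gas phase are used throughout; both levels are run on one set of geometries, from B3LYP-D3(BJ)/def2-SVP. This step's reaction energy is -106.2 kcal/mol at B3LYP/def2-SVP and -114.3 kcal/mol at B3LYP-D3(BJ)/def2-SVP, a shift of -8.1 kcal/mol. Among the 384 steps counted for this class, the median shift is -7.7 kcal/mol, with eight of ten between -9.7 kcal/mol and -5.3 kcal/mol; among those counted, this step lies inside that span. Given a further step of the class, the class's rule gives that step's reaction energy at B3LYP-D3(BJ)/def2-SVP as the one at B3LYP/def2-SVP less 7.7 kcal/mol; 2.4 kcal/mol is the margin, as far as that span reaches from the median; what the margin covers is the shift's spread among the counted steps, not the error of either level. Applied to this step, the rule turns -106.2 kcal/mol into -113.9 kcal/mol (less 7.7 kcal/mol); the calculation at B3LYP-D3(BJ)/def2-SVP has -114.3 kcal/mol; the two values lie 0.4 kcal/mol apart, inside the margin.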